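Which bonds have to be made and broken in `Fc1ccc([C:9]#[N+:3][CH2-:2])cc1.c1coc([C:6]#[CH:8])n1>>Fc1ccc([C:9]2=[N:3][CH2:2][CH:8]=[C:6]2c2ncco2)cc1`, and what stands at the atoms that react?

As drawn, from left to right, this step is a 1,3-dipolar cycloaddition of a nitrile ylide to an alkyne.

Two bonds have to be made, C9-C6 and C2-C8. Broken outright is none; each of the two triple bonds on the left gives up one of its three bonds. One reactant is the ylide itself: a chain of C9, N3 and C2, with a triple bond from C9 to N3, a formal positive charge on N3 and a formal negative charge on C2. C9 carries a benzene ring with fluorine para to it, and C2 is a methylene end with two hydrogens. The other reactant is a terminal alkyne: C6 and C8 are joined by a triple bond, C8 carries one hydrogen, and C6 is attached to an oxazole ring at the ring carbon between its oxygen and its nitrogen. The product is one neutral molecule with a five-membered ring of C9, N3, C2, C8 and C6. The new bond C9-C6 links the two carbons that carry rings, and the new bond C2-C8 links the two carbons that carry hydrogen. Within the ring, C9 is double-bonded to N3, C6-C8 is a double bond, and C2 is a saturated methylene between N3 and C8.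

One set of geometries, optimised at B3LYP-D3(BJ)/def2-SVP, serves both levels; by reaction energy is meant the difference between the separate, relaxed molecules of the two sides; the comparison is of electronic energies in the gas phase. This step's reaction energy reads -87.3 kcal/mol at B3LYP/def2-SVP and -95.0 kcal/mol at B3LYP-D3(BJ)/def2-SVP: a shift of -7.7 kcal/mol. In this class, with 296 steps counted, the shift has a median of -7.3 kcal/mol, eight of ten from -9.4 kcal/mol to -5.8 kcal/mol; among those counted, this step lies inside that span. With a further step of this class in hand, its reaction energy at B3LYP/def2-SVP less 7.3 kcal/mol stands for the one at B3LYP-D3(BJ)/def2-SVP, allowing 2.1 kcal/mol, that span's farthest reach from its median; the margin tells how well the one level can stand in for the other in this class, not how accurate either is. This step by the rule: -87.3 kcal/mol less 7.3 kcal/mol comes to -94.6 kcal/mol, against -95.0 kcal/mol at B3LYP-D3(BJ)/def2-SVP; 0.4 kcal/mol apart, inside the margin.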